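`CO[C@@H:1]1[C:7](=O)[CH:4]=[C:6]1c1ccc(Br)cc1`

A: The methoxy group sits on C1, a saturated ring carbon that also bears one hydrogen. C6, the neighbour of C1, carries a bromophenyl group and is joined to C4 by the ring double bond. C7 holds the carbonyl oxygen and lies between C1 and C4.

B: And the ring itself?

A: The reactant holds a four-membered carbon ring with one carbonyl group in it. Its atoms run C1, C7, C4, C6 and back to C1. C4 bears one hydrogen and nothing else. The bromine stands para on the aryl ring.

B: Write the step out.

A: As drawn: `CO[C@@H:1]1[C:7](=O)[CH:4]=[C:6]1c1ccc(Br)cc1>>CO/[CH:1]=[C:6](\c1ccc(Br)cc1)[CH:4]=[C:7]=O`.

B: What kind of step is that?

A: As drawn, from left to right, this step is an electrocyclic ring opening of a cyclobutenone to a vinylketene.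

B: Which bonds does it touch?

A: C7-C1 breaks. C6-C1 rises to a double bond. C7-C4 rises to a double bond, and C4-C6 drops to a single bond. The product side holds no four-membered ring: an open chain runs C1, C6, C4, C7, with the oxygen at its end. The methoxy group stays on C1 and the aryl group stays on C6.

B: Leave the numbers aside for now. What would one expect from these structures alone?

A: The forecaster expected the ring to open in a single stage. The forecaster pictured one transition state with no intermediate. The forecaster reasoned that the two ends of the breaking bond would twist in the same sense while it stretched.

B: And the place of that transition state along the path?

A: The forecaster reasoned that the growing pi system would partly compensate for the breaking bond. The forecaster argued that the opening would not be strongly downhill. The forecaster concluded that the transition state would sit near the middle of the path.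

B: What about its height?

A: The forecaster thought that a lone pair of the methoxy oxygen would stabilise the developing p orbital on C1. The forecaster expected that donor to lower the barrier and guessed its height from there.

B: Now the calculation. What do its energies and bond orders refer to?

A: Energies are given in electronic energy at B3LYP-D3(BJ)/def2-SVP in the gas phase, unless something else is named, and a barrier is counted from the minimum at the reactant end of the path. The charges are IAO charges and the bond orders are of Wiberg's kind, in the IAO basis. The bond to watch is the ring bond that has to break, and at 2% of the stretch of the path in which the bonds change the electronic energy at B3LYP-D3(BJ)/def2-SVP in the gas phase is 6.9 kcal/mol above the minimum at the reactant end of the path, with C7-C1 at 1.63 Å (bond order 0.84).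

B: How high is the top of the climb?

A: The climb comes out as a 21.9 kcal/mol barrier in electronic energy above the minimum at the reactant end of the path at B3LYP-D3(BJ)/def2-SVP in the gas phase. Beside it stands a 25.6 kcal/mol barrier in electronic energy above the minimum at the reactant end of the path at ωB97M-V/def2-TZVP//B3LYP-D3(BJ)/def2-SVP in the gas phase. As to that height, the blind forecast of 27.0 kcal/mol for the barrier in electronic energy above the minimum at the reactant end of the path at B3LYP-D3(BJ)/def2-SVP in the gas phase was 5.1 kcal/mol too high.

B: Where on the stretch does the saddle point lie?

A: The transition state comes at 59% of the stretch of the path in which the bonds change. The blind forecast that the transition state would be central holds: judged by how far the bond changes have come, the transition state is central.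

B: And how does the breaking bond pass through its change?

A: C7-C1 reaches half of its change at 56% of the stretch of the path in which the bonds change. For the shape of the path, the blind forecast that the path would run in one stage holds: along the path the bonds change in one stage.

B: What is there to look at in the molecule on the far side of the saddle point?

A: Keep an eye on the same two carbons once more: at 96% of the stretch of the path in which the bonds change the electronic energy at B3LYP-D3(BJ)/def2-SVP in the gas phase is 10.5 kcal/mol above the minimum at the reactant end of the path, with C7-C1 at 2.48 Å (bond order 0.09). The point at 96% of that stretch is not the path's end: its energy stands 11.2 kcal/mol above the minimum at the product end of the path. The calculation gives a reaction energy of -0.7 kcal/mol in electronic energy between the minima at the two ends of the path at B3LYP-D3(BJ)/def2-SVP in the gas phase.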